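The nitro member is `C[Si:6](C)(C)[C@H:8]1[CH:3]=[CH:5][CH:9]=[C:4]1[N+](=O)[O-]>>C[Si:6](C)(C)[C@@H:3]1[CH:8]=[C:4]([N+](=O)[O-])[CH:9]=[CH:5]1`, and the fluoro member is `C[Si:6](C)(C)[C@@H:8]1[CH:3]=[CH:5][CH:9]=[C:4]1F>>C[Si:6](C)(C)[C@H:3]1[CH:8]=[C:4](F)[CH:9]=[CH:5]1`.

Taken from left to right as drawn, the one reaction is a [1,5]-sigmatropic shift of a silyl group around a cyclopentadiene ring and so is the other.

Single change between the two: the nitro member has a nitro group on C4, and the fluoro member has a fluorine atom there. The rest of the account goes for both members. Each reaction has one molecule on each side, and the right-hand side is an isomer of the left-hand side. On the left, the five-membered ring is saturated at C8, which carries the trimethylsilyl group through Si6. On the right, the saturated ring carbon is C3, and C3 carries that group. Now the bonds. Si6-C3 is a new bond on the right-hand side, and Si6-C8 is gone from it. In the ring, C8-C4 rises to a double bond, and so does C5-C9. C3-C5 drops to a single bond, and so does C9-C4. The changed group stands on C4, a ring atom whose own bonds to C8 and C9 are among those that change. On the left-hand side, C4 is directly next to C8, the carbon holding silicon. On the right-hand side, C8 stands between C4 and C3, the carbon holding silicon, so the group is one atom further off from silicon there.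

The reaction energies compared are electronic ones, for the gas phase; reaction energies are ranked with their signs, the more negative being the lower, and not ranked at 1.0 kcal/mol or less apart; a reaction energy is, for both members, the difference between the reactant and the product, each at its lowest located minimum, left-hand side subtracted from right-hand side; reactants and products keep the structures optimised at B3LYP-D3(BJ)/def2-SVP, at whichever level their energy is computed.

The nitro member has a reaction energy of 0.9 kcal/mol at M06-2X/def2-TZVP, the fluoro member one of -0.4 kcal/mol; the two differ by 1.3 kcal/mol, with the fluoro member the lower.

The reaction energies at ωB97M-V/def2-TZVP are 0.6 kcal/mol (the nitro member) and -0.3 kcal/mol (the fluoro member); the two differ by 0.9 kcal/mol: too close to call.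

The fluoro member's reaction energy less the nitro member's equals the energy of an exchange on paper, in which the fluoro member's reaction runs forwards and the nitro member's backwards.

From M06-2X/def2-TZVP to ωB97M-V/def2-TZVP, -0.3 kcal/mol is the shift of the nitro member's reaction energy and +0.1 kcal/mol that of the fluoro member's: the difference goes from -1.3 kcal/mol to -0.9 kcal/mol, a change of 0.4 kcal/mol.

For 132 pairs from 107 reactions of the class, by size, reaction energies shift by 0.4 kcal/mol in the median and differences change by 0.3 kcal/mol; eight in ten differences change by no more than 0.6 kcal/mol; a lower member is named at M06-2X/def2-TZVP in 114 pairs; at ωB97M-V/def2-TZVP that member stays lower in 111, gives way in none, and the call is too close in 3; this pair was itself counted.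

In the case of one more pair from this class, take the difference as it stands at M06-2X/def2-TZVP and use that value at ωB97M-V/def2-TZVP: eight pairs out of ten stay within 0.6 kcal/mol; of the 114 ranked pairs the ranking survives in 111; the 0.3 kcal/mol of a difference compares with 0.4 kcal/mol for a reaction energy on its own: larger, though not double; the counts compare one setting with the other and give no verdict on either level.

This pair: a change of 0.4 kcal/mol in the difference, within the 0.6 kcal/mol that covers eight pairs in ten; and a ranking is possible at M06-2X/def2-TZVP (the fluoro member lower) but not at ωB97M-V/def2-TZVP.

How often such an estimate holds was counted on some computed cases of the class; for further cases it may hold less often.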